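In `O=c1o[cH:2][c:4](C(F)(F)F)[cH:1][cH:3]1.C[C:9]#[C:7]C>>C[C:9]1=[C:7](C)[C@@H:2]2OC(=O)[C@H:3]1[CH:1]=[C:4]2C(F)(F)F`, C3-C9 and C2-C7 have to be made, but which other bonds change, and does anything have to break?

The step drawn here, read from left to right, is a Diels-Alder reaction of a 2-pyrone with an alkyne.

Two bonds have to be made, C3-C9 and C2-C7, and the rest of the answer lies in the two starting structures. The pyrone `O=c1[cH:3][cH:1][c:4](C(F)(F)F)[cH:2]o1` is a six-membered ring of five carbons and one oxygen. Going round from the ring oxygen, the ring runs through C2, C4, C1 and C3 to the carbonyl carbon, which closes back onto that oxygen. As drawn, it has one double bond between C2 and C4 and another between C1 and C3. C2, C1 and C3 each carry a hydrogen, and C4 carries the trifluoromethyl group. The alkyne `C[C:9]#[C:7]C` is a chain of four carbons with its triple bond between C9 and C7, and each of these two atoms bears a methyl group.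

Nothing breaks in this step; the other four changes are changes of bond order. C9-C7 drops to a double bond. C4-C2 drops to a single bond, C3-C1 drops to a single bond, and C1-C4 rises to a double bond.

The product `C[C:9]1=[C:7](C)[C@@H:2]2OC(=O)[C@H:3]1[CH:1]=[C:4]2C(F)(F)F` has a new six-membered carbon ring made of C2, C7, C9, C3, C1 and C4. The ring oxygen and the carbonyl carbon now form a bridge across it, from C2 to C3. C2 and C3 each keep their hydrogen, and the trifluoromethyl group stays on C4.

Geometries from B3LYP-D3(BJ)/def2-SVP; on them electronic energies in the gas phase, barriers from the separated molecules.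

From B3LYP/def2-SVP to B3LYP-D3(BJ)/def2-SVP this step's barrier goes from 28.8 kcal/mol to 18.6 kcal/mol: by -10.2 kcal/mol.

Among the 163 steps of its class computed alike the median move is -9.9 kcal/mol; between -11.0 kcal/mol and -8.7 kcal/mol lie eight of ten: this step lies inside that span.

Add the class's median to a barrier at B3LYP/def2-SVP: in eight of ten or more of these steps the sum lay within 1.2 kcal/mol of the barrier at B3LYP-D3(BJ)/def2-SVP; on a next step of the class allow for as much.

For this step too the sum came within the allowance: 18.9 kcal/mol, 0.3 kcal/mol from its barrier at B3LYP-D3(BJ)/def2-SVP; with nothing added the two barriers lie 10.2 kcal/mol apart; this step is itself among the 163 steps counted.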